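`[CH:3]#[N+:2][CH2-:9].CCOC[C:8]#[CH:6]`

C8 of the alkyne `[CH:6]#[C:8]COCC` carries an ethoxymethyl group and C6 carries one hydrogen, while in the nitrile ylide `[CH:3]#[N+:2][CH2-:9]` C3 carries one hydrogen and C9 carries two. The step as drawn is `[CH:3]#[N+:2][CH2-:9].CCOC[C:8]#[CH:6]>>CCOC[C:8]1=[CH:6][CH:3]=[N:2][CH2:9]1`. As drawn, from left to right, this step is a 1,3-dipolar cycloaddition of a nitrile ylide to an alkyne. The ylide is a chain of three heavy atoms, C3, N2 and C9, with a formal plus charge on N2 and a formal minus charge on C9. C3 is tied to N2 by a triple bond. The product `CCOC[C:8]1=[CH:6][CH:3]=[N:2][CH2:9]1` is neutral and holds a five-membered ring with one nitrogen. Two bonds form and none breaks: C3-C6 joins the two carbons that carry one hydrogen each, and C9-C8 joins the methylene end of the ylide to the carbon with the ethoxymethyl group. C6-C8 is a triple bond on the left and a double bond on the right, and C3 and N2 are joined by a double bond in the product. A reaction energy is the difference between the separate, relaxed molecules of the two sides; electronic energies in the gas phase are used throughout; the geometries come from B3LYP-D3(BJ)/def2-SVP and stay the same at both levels. At B3LYP-D3(BJ)/def2-SVP this step's reaction energy is -94.5 kcal/mol; at B3LYP-D3(BJ)/def2-TZVP it is -88.7 kcal/mol; that is a shift of +5.8 kcal/mol. Within the class, over 296 counted steps, the shift has its median at +5.6 kcal/mol; +5.1 kcal/mol to +6.4 kcal/mol holds eight of ten; this step is among those counted and lies inside that span. Given a further step of the class, the reaction energy at B3LYP-D3(BJ)/def2-TZVP is estimated as the one at B3LYP-D3(BJ)/def2-SVP plus 5.6 kcal/mol, give or take 0.8 kcal/mol (how far that span reaches from its median); the margin tells how well the one level can stand in for the other in this class, not how accurate either is. Worked on this step, -94.5 kcal/mol plus 5.6 kcal/mol makes -88.9 kcal/mol; the value computed at B3LYP-D3(BJ)/def2-TZVP is -88.7 kcal/mol; the two values lie 0.2 kcal/mol apart, inside the margin.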